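What is actually given? Two molecules, `CC[N:8]=[N+:5]=[N-:1]` and `N#C[C:9](C#N)=[CH2:2]`. One holds a chain of three nitrogens: N8 carries the ethyl group, N5 bears a formal plus charge, and N1 bears a formal minus charge. The other holds a double bond between C9 and C2: C9 carries two cyano groups, and C2 is a methylene end. The nitrogen chain offers two ends, N8 and N1, and the double bond offers two ends, C9 and C2. There are two ways to pair them.

One pairing runs `CC[N:8]=[N+:5]=[N-:1].N#C[C:9](C#N)=[CH2:2]>>CC[N:8]1[N:5]=[N:1][CH2:2][C:9]1(C#N)C#N`. In it N8-C9 and N1-C2 form, and the path goes by the name substituted carbon at substituted nitrogen, with the product `CCN1N=NCC1(C#N)C#N`. The other pairing runs `CC[N:8]=[N+:5]=[N-:1].N#C[C:9](C#N)=[CH2:2]>>CC[N:8]1[N:5]=[N:1][C:9](C#N)(C#N)[CH2:2]1`. Here N8-C2 and N1-C9 form, and the name is substituted carbon at terminal nitrogen, with the product `CC[N:8]1[CH2:2][C:9](C#N)(C#N)[N:1]=[N:5]1`. In each product N8, N5, N1, C2 and C9 make up a five-membered ring. In each, C9-C2 drops to a single bond, and N8-N5 drops to a single bond. The two products differ in which carbon stands next to which nitrogen.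

A sceptic takes nothing further from the drawing and lists what has to be known. How far have the new bonds come at each transition state? Within each path, which new bond has come further? How high is each barrier above the two starting molecules, and how wide is the gap between them? Do the two products differ in energy?

The word "far" needs a measure before any answer can mean something: by bond order is meant the Wiberg bond order in the IAO basis, at B3LYP-D3(BJ)/def2-SVP. At each transition state the reacting atoms form a ring of five atoms. Two numbers are needed for each path, one for each new bond, and then their mean.

Take the substituted carbon at substituted nitrogen path. N8-C9 has made 27% of its change in bond order at the transition state of the substituted carbon at substituted nitrogen path, and N1-C2 has made 51% of its change in bond order. On average the two forming bonds stand at 39% of their change in bond order.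

The same questions now go to the substituted carbon at terminal nitrogen path, where the two carbons have exchanged partners. N8-C2 has made 48% of its change in bond order at the transition state of the substituted carbon at terminal nitrogen path, and N1-C9 has made 23% of its change in bond order. On average the two forming bonds stand at 36% of their change in bond order.

Now the energies, and their convention has to be fixed at the outset: the level is ωB97M-V/def2-TZVP//B3LYP-D3(BJ)/def2-SVP in the gas phase, the energies are given in electronic energy and a barrier is counted from the separated molecules, unless something else is named. Both paths begin from the same two molecules, and that allows a direct comparison. How high does each saddle point stand? Going from the substituted carbon at substituted nitrogen path to the substituted carbon at terminal nitrogen path lowers the barrier in electronic energy above the separated molecules at ωB97M-V/def2-TZVP//B3LYP-D3(BJ)/def2-SVP in the gas phase by 3.8 kcal/mol, from 15.9 kcal/mol to 12.1 kcal/mol. Set side by side, the substituted carbon at terminal nitrogen path is favoured over the substituted carbon at substituted nitrogen path, of the paths computed.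

A gap alone says nothing about the structures behind it, and the sceptic goes back to them one question at a time. Where on the path do the two saddle points stand? The transition state is early in both paths. Have the two forming bonds come equally far overall? The mean share of their change in bond order that the two forming bonds have made at the transition state of the substituted carbon at substituted nitrogen path, 39%, and that at the transition state of the substituted carbon at terminal nitrogen path, 36%, are about the same.

Each path has one new bond at C2, the methylene end, and one at C9, the carbon with the two cyano groups. Which of them has come further? At the transition state of the substituted carbon at substituted nitrogen path, N1-C2 is further along than N8-C9. At the transition state of the substituted carbon at terminal nitrogen path, N8-C2 is further along than N1-C9. How evenly are the two bonds made on each path? The synchronicity at the transition state of the substituted carbon at substituted nitrogen path, 0.70, is larger than that at the transition state of the substituted carbon at terminal nitrogen path, 0.64.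

The products remain to be compared, both as drawn above. The reaction energy in electronic energy between the separate, relaxed molecules of the two sides at ωB97M-V/def2-TZVP//B3LYP-D3(BJ)/def2-SVP in the gas phase on the substituted carbon at substituted nitrogen path, -24.1 kcal/mol, is lower than that on the substituted carbon at terminal nitrogen path, -22.7 kcal/mol.

One more check is due: does the gap between the barriers hang on the method? The barrier in electronic energy above the separated molecules at B3LYP-D3(BJ)/def2-SVP in the gas phase on the substituted carbon at terminal nitrogen path, 7.4 kcal/mol, is lower than that on the substituted carbon at substituted nitrogen path, 9.8 kcal/mol.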